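`C/[N:7]=[CH:5]/[C:2](F)=[CH:3]\[O:4][C:9](C)=O`

First, the groups. N7 carries a methyl group and is double-bonded to C5. O4 sits on C3 and carries C9, the carbonyl carbon of an acetyl group. C2 stands between C5 and C3 and bears a fluorine. So N7 and O4 are the two ends of one chain: N7, C5, C2, C3, O4. I write the step down: `C/[N:7]=[CH:5]/[C:2](F)=[CH:3]\[O:4][C:9](C)=O>>C[N:7](/[CH:5]=[C:2](/F)[CH:3]=[O:4])[C:9](C)=O`.

The step drawn here, read from left to right, is a 1,5-shift of an acyl group from oxygen to nitrogen.

I commit to the bonds. N7-C9 forms. O4-C9 breaks. C3-O4 rises to a double bond. C5-C2 rises to a double bond. N7-C5 drops to a single bond. C2-C3 drops to a single bond.

What should happen at C9? The forecaster reasoned that the nitrogen lone pair should add to the carbonyl carbon C9 in a tetrahedral-like arrangement. Only then should O4-C9 lengthen and release the aldehyde carbonyl. The forecaster expected N7-C9 to change before O4-C9. It assumed no true tetrahedral intermediate without a catalyst, so the path should run in one stage through a single transition state. It reasoned that the product would gain an amide and a conjugated aldehyde at the expense of an imine and an enol ester. The step should be favourable, and the transition state should be central. The forecaster judged that the geometric constraint and the partial loss of conjugation during attack would set the height of the barrier.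

I follow the path now. Energies are given in electronic energy at B3LYP-D3(BJ)/def2-SVP in the gas phase, unless something else is named, and a barrier is counted from the minimum at the reactant end of the path. The bond orders are of Wiberg's kind, in the IAO basis.

Where does the transition state lie? The transition state lies at 31% of the stretch of the path in which the bonds change. The bonds to look at there are N7-C9 and O4-C9: at 31% of the stretch of the path in which the bonds change the electronic energy at B3LYP-D3(BJ)/def2-SVP in the gas phase is 11.8 kcal/mol above the minimum at the reactant end of the path, with N7-C9 at 1.82 Å (bond order 0.48), O4-C9 at 1.60 Å (0.62).

As to the place of the transition state, the blind forecast that the transition state would be central holds: judged by how far the bond changes have come at the transition state, 40% on average (under 40% early, over 60% late), the transition state is central; the per cent of the stretch says where it lies on the way, which is another measure. For the shape of the path, the blind forecast that the path would run in one stage holds: the path has a single stage.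

Does N7-C9 or O4-C9 change first? The forecast that N7-C9 would change before O4-C9 along the path has the numbers leaning in its favour: the bond orders at the transition state put N7-C9 ahead, though the lead is not wide enough on every measure for a firm call.

How high is the climb? The calculation gives a 14.9 kcal/mol barrier in electronic energy above the minimum at the reactant end of the path at ωB97M-V/def2-TZVP//B3LYP-D3(BJ)/def2-SVP in the gas phase. The path itself carries an 11.8 kcal/mol barrier in electronic energy above the minimum at the reactant end of the path at B3LYP-D3(BJ)/def2-SVP in the gas phase. The blind forecast of 24.0 kcal/mol for the barrier in electronic energy above the minimum at the reactant end of the path at B3LYP-D3(BJ)/def2-SVP in the gas phase came out 12.2 kcal/mol too high.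

Then I return to N7-C9 and O4-C9: at 99% of the stretch of the path in which the bonds change the electronic energy at B3LYP-D3(BJ)/def2-SVP in the gas phase is 4.3 kcal/mol below the minimum at the reactant end of the path, with N7-C9 at 1.44 Å (bond order 0.99), O4-C9 at 2.61 Å (0.02).

At 99% of that stretch the path is not yet at its end: the energy there lies 2.2 kcal/mol above the minimum at the product end of the path. The whole step has a reaction energy in electronic energy between the minima at the two ends of the path at B3LYP-D3(BJ)/def2-SVP in the gas phase that comes to -6.5 kcal/mol.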